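The groups on the reacting atoms stand in the step as drawn: `FC(F)(F)[CH2:6][CH2:5][O:1][CH:4]=[O:9]>>[OH:9][CH:4]=[O:1].FC(F)(F)[CH:6]=[CH2:5]`. C6 carries a trifluoromethyl group, the hydrogen named H6 and one further hydrogen. Next to it stands the methylene carbon C5, which carries O1. O1 links C5 to C4, and C4 bears one hydrogen and a double bond to O9. The reactant `O=COCCC(F)(F)F` is a formate ester, and its alkyl part is an open chain that ends in the trifluoromethyl group.

The step drawn here, read from left to right, is an ester pyrolysis (syn elimination of an acid from a carboxylic or carbonic ester).

Which hydrogen changes its partner? It is H6, on C6: H6-C6 breaks and H6-O9 forms. O9 is the carbonyl oxygen of the ester, and it stands four bonds from C6 along the chain. The further hydrogen on C6 stays in place, and so do the two hydrogens on C5.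

Where does the chain come apart? At C5-O1, which breaks and divides the reactant into two molecules. The carbon fragment holds C5 and C6, and C6-C5 rises to a double bond. This gives `[CH2:5]=[CH:6]C(F)(F)F`, an alkene with a methylene end at C5 and the trifluoromethyl group on C6.

What becomes of the ester group? O1 remains bonded to C4, and O1-C4 rises to a double bond, while C4-O9 drops to a single bond. The two oxygens exchange roles: O1 is now the carbonyl oxygen, and O9, bearing H6, is the hydroxyl oxygen. C4 keeps its hydrogen. This fragment is formic acid, `O=CO`.

Which atoms make up the ring at the saddle point? H6, C6, C5, O1, C4 and O9: there the reacting atoms form a ring of six atoms.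

Counted from the reactant at its lowest located minimum; in this class one molecule passes through the saddle point; all at B3LYP-D3(BJ)/def2-SVP in the gas phase, the geometries and harmonic frequencies too. Zero-point energy is what a molecule's vibrations keep at absolute zero; a barrier takes in its change from starting point to saddle point. In electronic energy 47.7 kcal/mol, with zero-point energy 42.8 kcal/mol: this reaction's correction comes to -4.9 kcal/mol. In the 208 reactions counted for this class the median correction is -4.7 kcal/mol, four in five from -5.1 kcal/mol to -4.2 kcal/mol. For a further reaction of the class: its electronic barrier less 4.7 kcal/mol, margin 0.5 kcal/mol: enough in at least four of five counted reactions. Here: 43.0 kcal/mol with the median correction, 42.8 kcal/mol by the calculation: 0.2 kcal/mol apart, inside the margin.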